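Faced with `C[c:4]1[n:3][n:2][n:5](-c2ccc(-c3c(F)c(F)c(F)c(F)c3F)cc2)[n:7]1>>C[C:4]#[N+:7][N-:5]c1ccc(-c2c(F)c(F)c(F)c(F)c2F)cc1.[N:3]#[N:2]`, the forecaster thought first of what the ring would have to give up in order to open. As drawn, from left to right, this step is a loss of dinitrogen from a 2,5-disubstituted tetrazole to a nitrile imine.

What can be read off the drawing with no calculation at all? The reactant holds a five-membered ring made of C4, N3, N2, N5 and N7. C4 bears the methyl group. N5 bears a benzene ring, and the far end of that ring carries the pentafluorophenyl group. The bonds that break are C4-N3 and N5-N2, so N2 and N3 leave as one molecule of dinitrogen. What stays behind is the nitrile imine `C[C:4]#[N+:7][N-:5]c1ccc(-c2c(F)c(F)c(F)c(F)c2F)cc1`, drawn with C4 triply bound to N7, a positive charge on N7 and a negative charge on N5, which keeps its aryl group.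

That much is given. Everything beyond it has to be reasoned, and reasoning of this sort deserves a check at every step. What should the step cost? The forecaster reasoned that the strong triple bond of dinitrogen would drive the step. It argued that destroying the ring and making a high-energy dipole would still have to be paid for. It concluded that the step would be endothermic and that the barrier would carry those costs.

Where on the path should the saddle point lie? The forecaster judged that an endothermic step should have a late transition state, on the product side of the path. What should the two breaking bonds look like there? Both would be considerably stretched. The forecaster mistook the carbon-nitrogen bond for the weaker, though nitrogen-nitrogen bonds are generally the weaker kind, and so reasoned that C4-N3 would be the longer of the two and dinitrogen would pivot away from carbon first.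

Each of these claims now needs its number, and the height of the climb comes first. The level is ωB97M-V/def2-TZVP//B3LYP-D3(BJ)/def2-SVP in the gas phase and the energies are given in electronic energy with zero-point energy, unless something else is named; a barrier is counted from the minimum at the reactant end of the path. The calculation gives a barrier in electronic energy with zero-point energy above the minimum at the reactant end of the path at ωB97M-V/def2-TZVP//B3LYP-D3(BJ)/def2-SVP in the gas phase that comes to 42.2 kcal/mol. The blind forecast of 42.0 kcal/mol for the barrier in electronic energy with zero-point energy above the minimum at the reactant end of the path at ωB97M-V/def2-TZVP//B3LYP-D3(BJ)/def2-SVP in the gas phase lies 0.2 kcal/mol under the calculated value and counts as a hit.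

And what stands at the far end of the path? The balance of the step is a reaction energy in electronic energy with zero-point energy between the minima at the two ends of the path at ωB97M-V/def2-TZVP//B3LYP-D3(BJ)/def2-SVP in the gas phase that comes to 14.2 kcal/mol.

Energies leave the geometry open, so the next thing to establish is the length of each breaking bond. The optimised structures have C4-N3 measuring 1.36 Å at the reactant end of the path and C4-N3 measuring 1.77 Å at the transition state. The forecast of 2.10 Å for C4-N3 is 0.33 Å longer than the calculated value.

The other breaking bond needs the same two numbers. The calculation has N5-N2 measuring 1.33 Å at the reactant end of the path and N5-N2 measuring 2.20 Å at the transition state. As for that second distance, the forecast of 1.90 Å for N5-N2 is 0.30 Å shorter than the calculated value. The guess that C4-N3 would be the longer of the two, with dinitrogen pivoting away from carbon first, does not hold.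

A distance alone cannot say how much bonding remains, so bond orders have to be consulted. The bond orders are of Wiberg's kind, in the IAO basis and the charges are IAO charges, at B3LYP-D3(BJ)/def2-SVP. The two breaking bonds show C4-N3 with a bond order of 0.54 at the transition state and N5-N2 with a bond order of 0.30. On the other side of the ledger stand C4-N7 with a bond order of 1.91 and N2-N3 with a bond order of 2.52.

Does the charge move as well? The aryl-bearing nitrogen carries 0.15 e on N5 at the reactant end of the path, then -0.18 e on N5 at the transition state. The methyl-bearing carbon carries 0.19 e on C4 at the reactant end of the path, then 0.13 e on C4 at the transition state.

What of the sequence of events? The path runs in one stage, and along the path N5-N2 changes before C4-N3.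

One question remains: where on the path does the saddle point stand? C4-N3 has covered 59% of the way to its product bond order at the transition state, and N5-N2 has covered 76% of the way to its product bond order. On average the two breaking bonds stand at 68% of their change in bond order. The blind forecast that the transition state would be late holds: the saddle point is late.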